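How high is the barrier of this step, and how far does the number differ from one level of theory to the next?

Start with what the structures show: `F[Si:4](F)(F)[CH2:2]/[CH:1]=[CH:9]/C1OCCO1>>F[Si:4](F)(F)[C@@H:9](C1OCCO1)[CH:1]=[CH2:2]`. In the reactant the trifluorosilyl group sits on C2, a methylene carbon, and C2 is joined to C1, which carries a double bond to C9. C9 bears a ring carbon flanked by two oxygen atoms. That ring has five atoms as drawn, and it stays untouched from one side of the arrow to the other. In the product the trifluorosilyl group sits on C9, which now also holds the ring, C1 and one hydrogen, and C2 has become a terminal methylene. So Si4-C9 forms and Si4-C2 breaks, while C2-C1 rises to a double bond and C1-C9 drops to a single bond.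

As drawn, from left to right, this step is a 1,3-silyl shift of an allylsilane.

The geometries come from B3LYP-D3(BJ)/def2-SVP: the saddle point and the minima on both sides were optimised there, and every other level is a single point on those structures. Three things are open. How high does the saddle point stand above the reactant? Does the product end up below or above the reactant? And what does each other level make of these two quantities?

Barriers are counted from the reactant at its lowest located minimum; unless something else is named they are given in electronic energy, in the gas phase, at B3LYP-D3(BJ)/def2-SVP. The climb to the saddle point comes out as a barrier of 45.2 kcal/mol above the reactant at its lowest located minimum, in electronic energy at B3LYP-D3(BJ)/def2-SVP in the gas phase. The step as a whole comes with a reaction energy between the reactant and the product, each at its lowest located minimum, in electronic energy at B3LYP-D3(BJ)/def2-SVP in the gas phase that comes to -0.9 kcal/mol.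

Now the single points, beginning with M06-2X/6-31G(d). The calculation yields a barrier of 44.0 kcal/mol above the reactant at its lowest located minimum, in electronic energy at M06-2X/6-31G(d)//B3LYP-D3(BJ)/def2-SVP in the gas phase. For the whole step it returns a reaction energy between the reactant and the product, each at its lowest located minimum, in electronic energy at M06-2X/6-31G(d)//B3LYP-D3(BJ)/def2-SVP in the gas phase that comes to -1.0 kcal/mol. Going from B3LYP-D3(BJ)/def2-SVP to M06-2X/6-31G(d)//B3LYP-D3(BJ)/def2-SVP, in electronic energy in the gas phase, lowers the barrier, counted from the reactant at its lowest located minimum, by 1.2 kcal/mol.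

Then comes PBE0-D3(BJ)/def2-TZVP. The saddle point here stands at a barrier of 43.9 kcal/mol above the reactant at its lowest located minimum, in electronic energy at PBE0-D3(BJ)/def2-TZVP//B3LYP-D3(BJ)/def2-SVP in the gas phase. The two ends of the path are separated by a reaction energy between the reactant and the product, each at its lowest located minimum, in electronic energy at PBE0-D3(BJ)/def2-TZVP//B3LYP-D3(BJ)/def2-SVP in the gas phase that comes to 1.2 kcal/mol. Going from B3LYP-D3(BJ)/def2-SVP to PBE0-D3(BJ)/def2-TZVP//B3LYP-D3(BJ)/def2-SVP, in electronic energy in the gas phase, lowers the barrier, counted from the reactant at its lowest located minimum, by 1.3 kcal/mol.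

Next we take ωB97M-V/def2-TZVP. Its single point assigns the step a barrier of 45.8 kcal/mol above the reactant at its lowest located minimum, in electronic energy at ωB97M-V/def2-TZVP//B3LYP-D3(BJ)/def2-SVP in the gas phase. Reactant and product are then linked by a reaction energy between the reactant and the product, each at its lowest located minimum, in electronic energy at ωB97M-V/def2-TZVP//B3LYP-D3(BJ)/def2-SVP in the gas phase that comes to 0.1 kcal/mol. Going from B3LYP-D3(BJ)/def2-SVP to ωB97M-V/def2-TZVP//B3LYP-D3(BJ)/def2-SVP, in electronic energy in the gas phase, moves the barrier, counted from the reactant at its lowest located minimum, by 0.6 kcal/mol, which counts as about the same.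

The remaining level is ωB97X-D/6-311+G(d,p). On the same structures the climb comes to a barrier of 46.8 kcal/mol above the reactant at its lowest located minimum, in electronic energy at ωB97X-D/6-311+G(d,p)//B3LYP-D3(BJ)/def2-SVP in the gas phase. The whole step carries a reaction energy between the reactant and the product, each at its lowest located minimum, in electronic energy at ωB97X-D/6-311+G(d,p)//B3LYP-D3(BJ)/def2-SVP in the gas phase that comes to 0.4 kcal/mol. Going from B3LYP-D3(BJ)/def2-SVP to ωB97X-D/6-311+G(d,p)//B3LYP-D3(BJ)/def2-SVP, in electronic energy in the gas phase, raises the barrier, counted from the reactant at its lowest located minimum, by 1.6 kcal/mol.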